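Start with what is on the page. The small partner, `[CH:7]#[N+:3][NH-:8]`, is a three-atom chain: C7 at one end with one hydrogen, N3 in the middle with the formal plus charge, and N8 at the other end with one hydrogen and the formal minus charge. Neither end carries any other group. The other partner, `CCOC(=O)[CH:1]=[C:4](C)C`, is an ethyl ester with the double bond C1-C4 next to its carbonyl carbon. C1 sits directly on the ethoxycarbonyl group and keeps one hydrogen. C4 sits one atom away from that group and carries two methyl groups and no hydrogen.

The chain has two ends and the double bond has two carbons, which leaves two ways to join them. One way, drawn as `[CH:7]#[N+:3][NH-:8].CCOC(=O)[CH:1]=[C:4](C)C>>CCOC(=O)[C@H:1]1[NH:8][N:3]=[CH:7][C:4]1(C)C`, forms C7-C4 and N8-C1 and gives `CCOC(=O)[C@H]1NN=CC1(C)C`. This is the ethoxycarbonyl-bearing carbon at nitrogen path. The other way, drawn as `[CH:7]#[N+:3][NH-:8].CCOC(=O)[CH:1]=[C:4](C)C>>CCOC(=O)[C@@H:1]1[CH:7]=[N:3][NH:8][C:4]1(C)C`, forms C7-C1 and N8-C4 and gives `CCOC(=O)[C@@H:1]1[CH:7]=[N:3][NH:8][C:4]1(C)C`. This is the ethoxycarbonyl-bearing carbon at carbon path. Both products are five-membered rings with the two nitrogens side by side. In both, C1-C4 drops to a single bond and N3-C7 drops from a triple to a double bond. The two paths use the same reacting atoms, and only the pairing differs.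

The forecaster reasoned that the filled orbital of the chain would meet the empty orbital of the ester partner. It reasoned that C7 would be the nucleophilic end of the chain and N8 the electrophilic end. The forecaster expected that the ester group would pull density from C4 and leave the empty orbital largest there. The forecaster argued that matching large with large would put C7 on C4 and N8 on C1. It thought that the two methyl groups on C4 would help by stabilising positive character there. It judged that both paths would have to bond to C4 and that the electronic preference would decide. The forecaster expected that the ethoxycarbonyl-bearing carbon at nitrogen path would have the lower barrier. It expected that the reverse pairing would lie above it by a clear gap.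

Unless something else is named, an energy here is an electronic energy at ωB97M-V/def2-TZVP on geometries from B3LYP-D3(BJ)/def2-SVP in the gas phase and a barrier is counted from the separated molecules. On the choice of path, the blind forecast that the ethoxycarbonyl-bearing carbon at nitrogen path would have the lower barrier does not hold: the barrier in electronic energy above the separated molecules at ωB97M-V/def2-TZVP//B3LYP-D3(BJ)/def2-SVP in the gas phase on the ethoxycarbonyl-bearing carbon at nitrogen path, 8.4 kcal/mol, is higher than that on the ethoxycarbonyl-bearing carbon at carbon path, 6.7 kcal/mol. As for the size of the gap, the blind forecast of 3.0 kcal/mol for the gap by which the ethoxycarbonyl-bearing carbon at nitrogen path would lie below the other, both barriers taken in electronic energy above the separated molecules at ωB97M-V/def2-TZVP//B3LYP-D3(BJ)/def2-SVP in the gas phase, came out 4.7 kcal/mol too large.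

Now the transition states themselves. At each one the reacting atoms form a ring of five atoms, and the shape is s-cis: the ester carbonyl has its oxygen on the same side of its bond to C1 as the double bond C1-C4. By bond order is meant the Wiberg bond order in the IAO basis, by charge the IAO charge, at B3LYP-D3(BJ)/def2-SVP. How far have the new bonds come? Take the nitrogen case: C7-C4 stands at 31% of its change in bond order at the transition state of the ethoxycarbonyl-bearing carbon at nitrogen path, and N8-C1 stands at 19% of its change in bond order. In the carbon case, C7-C1 stands at 23% of its change in bond order at the transition state of the ethoxycarbonyl-bearing carbon at carbon path, and N8-C4 stands at 26% of its change in bond order. N8-C4 and C7-C1 are about equally far along at the transition state of the ethoxycarbonyl-bearing carbon at carbon path. The transition state is early in both paths.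

Set the two barriers side by side: the barrier in electronic energy above the separated molecules at ωB97M-V/def2-TZVP//B3LYP-D3(BJ)/def2-SVP in the gas phase of the ethoxycarbonyl-bearing carbon at nitrogen path lies 1.7 kcal/mol above that of the ethoxycarbonyl-bearing carbon at carbon path. The ethoxycarbonyl-bearing carbon at carbon path is favoured over the ethoxycarbonyl-bearing carbon at nitrogen path, of the paths computed.

Where does the charge stand at the two transition states? The charge on C7 at the transition state of the ethoxycarbonyl-bearing carbon at carbon path, -0.12 e, and that at the transition state of the ethoxycarbonyl-bearing carbon at nitrogen path, -0.12 e, are about the same. The remaining reacting atoms on the ethoxycarbonyl-bearing carbon at carbon path show -0.36 e on N8 at the transition state of the ethoxycarbonyl-bearing carbon at carbon path, -0.24 e on C1 and 0.09 e on C4. On the ethoxycarbonyl-bearing carbon at nitrogen path the same atoms show -0.34 e on N8 at the transition state of the ethoxycarbonyl-bearing carbon at nitrogen path, -0.22 e on C1 and 0.06 e on C4.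

Then come the two rings as finished products. The reaction energy in electronic energy between the separate, relaxed molecules of the two sides at ωB97M-V/def2-TZVP//B3LYP-D3(BJ)/def2-SVP in the gas phase on the ethoxycarbonyl-bearing carbon at carbon path, -65.9 kcal/mol, is lower than that on the ethoxycarbonyl-bearing carbon at nitrogen path, -64.3 kcal/mol. Last of all, the barrier in electronic energy above the separated molecules at B3LYP-D3(BJ)/def2-SVP in the gas phase on the ethoxycarbonyl-bearing carbon at nitrogen path, 4.8 kcal/mol, is higher than that on the ethoxycarbonyl-bearing carbon at carbon path, 3.6 kcal/mol.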